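How far along its path does the saddle point of this step lie, and how does it stand among the steps of its own class?

Let us start with the groups at the reacting atoms, in the step as drawn: `C[SiH:1](C)[CH2:7]/[CH:3]=[CH:9]/c1cccc(C#N)c1>>C[SiH:1](C)[C@@H:9](c1cccc(C#N)c1)[CH:3]=[CH2:7]`. On the left, Si1 carries two methyl groups and one hydrogen, and its fourth bond runs to C7, a methylene carbon. C7 is joined to C3, a carbon with one hydrogen, and C3 is double-bonded to C9. C9 carries one hydrogen and a benzene ring, and that ring has a cyano group at a meta position relative to C9. The double bond is drawn trans. The step drawn here, read from left to right, is a 1,3-silyl shift of an allylsilane.

Now walk the atoms across the arrow. Si1-C9 forms and Si1-C7 breaks. C7-C3 rises to a double bond, and C3-C9 drops to a single bond. One bond forms and one breaks, then, and two carbon-carbon bonds change their order. The double bond has moved along the chain of three carbons, with C3 in the middle keeping its hydrogen on both sides of the arrow. On the right, C7 is a terminal methylene carbon, with two hydrogens and C3 as its only neighbours. C9 is now a saturated carbon with four different groups on it: its hydrogen, Si1, the benzene ring and C3. The product is drawn with one defined configuration at that centre. Si1 keeps both methyl groups and its hydrogen, and the ring with its cyano group comes across the arrow unchanged. Nothing enters and nothing leaves: both sides are neutral, and they hold the same atoms, joined differently. The whole change sits on the chain from C7 to C9 and on the silicon that moves along it.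

How far have Si1-C9 and Si1-C7 come at the saddle point, and where does that place this step?

Energies are electronic, at B3LYP-D3(BJ)/def2-SVP in the gas phase, counted from the minimum at the reactant end of the path; how far a bond has come means the share made of its change in Wiberg bond order between the path's two ends. The barrier comes to 46.9 kcal/mol, the reaction energy to +5.3 kcal/mol. At the saddle point Si1-C9 measures 2.39 Å (bond order 0.22) and Si1-C7 measures 2.50 Å (bond order 0.18). The 45 steps of its class, computed alike, have a median of 52% for how far the two forming and breaking bonds have come at the saddle point, and eight of ten lie between 50% and 54%; here it is 53% on the mean: this step lies at the upper edge of that span, within a point of its end. Of these steps the half with a reaction energy of +4.2 kcal/mol or under has its saddle points at a median of 51%, the other half at 53%: in this class the bonds have come less far at the saddle points of the less uphill steps; this step is of the more uphill half. Beside two other classes computed alike, from the most downhill on, each with its median reaction energy and the median of how far the bonds have come at its saddle points: 3,859 steps of the kind a Diels-Alder reaction: -34.9 kcal/mol, 35%; 75 steps of the kind a transfer of two hydrogens from formic acid to an imine, drawn as one step: -19.4 kcal/mol, 50%; this step's own class, 45 steps: +4.2 kcal/mol, 52%. Of every 100 steps of this step's class 0 have the bond in Si1-C9's place further along at the saddle point, 100 the one in Si1-C7's place, and in 0 the two are level or no call can be made; in this step Si1-C7 is the further along. Within 2 points of the median of this step's class: there lie eight of ten or more of its steps, and so much a next step of the class has to allow for; less far the less uphill that next step is.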